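`Cl/[CH:9]=[CH:8]/[CH:7]=[CH2:6].C[C:3]1=[CH:5]CCC1=O`

Let us start with the bonds. C6-C5 forms and C9-C3 forms; these are the two new bonds between the molecules. Within the four-carbon chain, C6-C7 drops to a single bond, C8-C9 drops to a single bond, and C7-C8 rises to a double bond. In the ring ketone, C5-C3 drops to a single bond.

We draw the diene `Cl/[CH:9]=[CH:8]/[CH:7]=[CH2:6]` on the left: chlorine on C9, a methylene end at C6. On the right goes `C[C:3]1=[CH:5]CCC1=O`, a five-membered ring in which C3 bears the methyl group and sits next to the carbonyl carbon, while C5 carries one hydrogen. The product `C[C@:3]12C(=O)CC[C@H:5]1[CH2:6][CH:7]=[CH:8][C@H:9]2Cl` has a new six-membered ring joined to the old five-membered one along C3 and C5, with the chlorine-bearing C9 attached to the methyl-bearing C3.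

At the saddle point the reacting atoms form a ring of six atoms, and the approach located is the endo one. Its geometry, like those of the minima on both sides, was optimised at B3LYP-D3(BJ)/def2-SVP in the gas phase; every other level we write up is a single point on those structures.

Now the open questions. How high is the barrier at the level that found the structures? What do the other three levels make of the same saddle point? How much energy is released on reaching the product?

Before any energy goes on the board, the convention: what follows is electronic energy at B3LYP-D3(BJ)/def2-SVP in the gas phase wherever nothing else is named, with each barrier counted from the separated molecules.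

The climb to the saddle point comes out as a barrier of 13.3 kcal/mol in electronic energy above the separated molecules at B3LYP-D3(BJ)/def2-SVP in the gas phase. Next on the board is a barrier of 11.7 kcal/mol in electronic energy above the separated molecules at PBE0-D3(BJ)/def2-SVP//B3LYP-D3(BJ)/def2-SVP in the gas phase. Below it we write a barrier of 17.7 kcal/mol in electronic energy above the separated molecules at ωB97X-D/def2-SVP//B3LYP-D3(BJ)/def2-SVP in the gas phase. The fourth entry is a barrier of 21.1 kcal/mol in electronic energy above the separated molecules at ωB97M-V/def2-TZVP//B3LYP-D3(BJ)/def2-SVP in the gas phase.

Now the other side of the step, in the same order. For the product, the calculation finds a reaction energy of -38.0 kcal/mol in electronic energy between the separate, relaxed molecules of the two sides at B3LYP-D3(BJ)/def2-SVP in the gas phase. The second line is a reaction energy of -46.7 kcal/mol in electronic energy between the separate, relaxed molecules of the two sides at PBE0-D3(BJ)/def2-SVP//B3LYP-D3(BJ)/def2-SVP in the gas phase. Then comes a reaction energy of -44.7 kcal/mol in electronic energy between the separate, relaxed molecules of the two sides at ωB97X-D/def2-SVP//B3LYP-D3(BJ)/def2-SVP in the gas phase. The final line is a reaction energy of -38.5 kcal/mol in electronic energy between the separate, relaxed molecules of the two sides at ωB97M-V/def2-TZVP//B3LYP-D3(BJ)/def2-SVP in the gas phase.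

That leaves the shifts of the barrier against the geometry's own level. Set against B3LYP-D3(BJ)/def2-SVP, PBE0-D3(BJ)/def2-SVP//B3LYP-D3(BJ)/def2-SVP lowers the barrier, counted from the separated molecules, by 1.6 kcal/mol, both in electronic energy in the gas phase. Set against B3LYP-D3(BJ)/def2-SVP, ωB97X-D/def2-SVP//B3LYP-D3(BJ)/def2-SVP raises the barrier, counted from the separated molecules, by 4.4 kcal/mol, both in electronic energy in the gas phase. Set against B3LYP-D3(BJ)/def2-SVP, ωB97M-V/def2-TZVP//B3LYP-D3(BJ)/def2-SVP raises the barrier, counted from the separated molecules, by 7.7 kcal/mol, both in electronic energy in the gas phase.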